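`C/[N+:2]([CH2-:4])=[CH:1]/C#N.COC[C:8]#[CH:5]>>COC[C:8]1=[CH:5][C@@H:1](C#N)[N:2](C)[CH2:4]1`

`C/[N+:2]([CH2-:4])=[CH:1]/C#N.C[C:8]#[CH:5]>>C[N:2]1[CH2:4][C:8](C)=[CH:5][C@@H:1]1C#N`

Taken from left to right as drawn, the one reaction is a 1,3-dipolar cycloaddition of an azomethine ylide to an alkyne and so is the other.

One group separates the two structures: the methoxymethyl member carries a methoxymethyl group where the methyl member carries a methyl group. On the left-hand side of each reaction stand two molecules: an azomethine ylide, with the cyano group on C1 and a methylene end at C4, and a terminal alkyne, whose C5 bears hydrogen and whose C8 bears the varied group. The ylide is the same in both members. On the right-hand side stands one molecule, a five-membered ring with one nitrogen atom and one carbon-carbon double bond. Two bonds are new on the right-hand side of both reactions: C1-C5 forms and C4-C8 forms. No pair of atoms bonded on the left-hand side is left unbonded. C5-C8, a triple bond on the left-hand side, is a double bond on the right-hand side, and the double bond between C1 and N2 is a single bond there. The formal charges on N2 and C4 are gone. On both sides the varied group is attached directly to C8, an atom whose bonds change, and on the right-hand side C8 is a ring atom. In the methoxymethyl member a methylene carbon stands between C8 and the ether oxygen.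

At neither level is a structure relaxed again: reactants and products stand as optimised at B3LYP-D3(BJ)/def2-SVP; what is compared throughout is the electronic reaction energy in the gas phase; a difference of 1.0 kcal/mol or less is too close to call; above that, the lower reaction energy is the more negative or less positive one; either member's reaction energy is a difference between the separate, relaxed molecules of the two sides: right-hand side less left-hand side.

The methoxymethyl member has a reaction energy of -73.1 kcal/mol at M06-2X/def2-TZVP, the methyl member one of -70.7 kcal/mol; the methoxymethyl member's reaction energy is the lower of the two, by 2.4 kcal/mol.

At ωB97M-V/def2-TZVP the reaction energy of the methoxymethyl member is -78.3 kcal/mol and that of the methyl member -75.9 kcal/mol, so that the methoxymethyl member lies 2.4 kcal/mol lower.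

The methyl member's reaction energy less the methoxymethyl member's equals the energy of an exchange on paper, in which the methyl member's reaction runs forwards and the methoxymethyl member's backwards.

Between M06-2X/def2-TZVP and ωB97M-V/def2-TZVP the shifts in reaction energy are -5.2 kcal/mol for the methoxymethyl member, -5.2 kcal/mol for the methyl member: the difference stays at +2.4 kcal/mol, the same to the tenth.

For this class the count runs over 545 pairs, which draw on 374 reactions: by size, reaction energies shift by 5.4 kcal/mol in the median and differences change by 0.3 kcal/mol; eight in ten differences change by no more than 0.9 kcal/mol; of 467 pairs with a lower member at M06-2X/def2-TZVP, that member is still the lower at ωB97M-V/def2-TZVP in 461, the other one in none, and the call is too close in 6; this pair was itself counted.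

Given a further pair from this class, the difference at M06-2X/def2-TZVP serves as the estimate at ωB97M-V/def2-TZVP, to within 0.9 kcal/mol eight times out of ten; of the 467 ranked pairs the ranking survives in 461; the 0.3 kcal/mol of a difference compares with 5.4 kcal/mol for a reaction energy on its own: at least double; the accuracy of either level is not what these counts test.

In this pair the difference is the same to the tenth at both settings, within the rule's 0.9 kcal/mol; the ranking is the same both times: the methoxymethyl member lies lower at M06-2X/def2-TZVP and at ωB97M-V/def2-TZVP.

How often such an estimate holds was counted on some computed cases of the class; for further cases it may hold less often.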